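`[CH2:2]=[N+:1]=[N-:8].C[Si](C)(C)[C:5]#[CH:9]`

C2-C5 and N8-C9 are the bonds to look for in `[CH2:2]=[N+:1]=[N-:8].C[Si](C)(C)[C:5]#[CH:9]>>C[Si](C)(C)[C:5]1=[CH:9][N:8]=[N:1][CH2:2]1`.

The step drawn here, read from left to right, is a 1,3-dipolar cycloaddition of a diazo compound to an alkyne.

What are the two molecules on the left? One is diazomethane: C2 is a methylene carbon doubly bonded to N1, which carries the formal plus charge, and N1 is doubly bonded to N8, which carries the formal minus charge. The other is trimethylsilylacetylene: C5 bears the trimethylsilyl group, and C9 bears a single hydrogen.

What stands on the right? It is one neutral molecule, with a five-membered ring of three carbons and two nitrogens.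

Which bonds are new, and which are gone? C2-C5 is a new bond from the methylene carbon to the carbon bearing silicon. N8-C9 is a new bond from the terminal nitrogen to the carbon bearing hydrogen. No bonded pair of the left side is gone. C2-N1 drops to a single bond. C5-C9 is triple on the left and double on the right.

Only the level of the energy changes: the geometries are those of B3LYP-D3(BJ)/def2-SVP; the energies are electronic, in the gas phase; by reaction energy is meant the difference between the separate, relaxed molecules of the two sides.

From B3LYP-D3(BJ)/def2-SVP to ωB97M-V/def2-TZVP this step's reaction energy goes from -49.8 kcal/mol to -50.9 kcal/mol; that is a shift of -1.1 kcal/mol.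

Within the class, over 479 counted steps, the same change of level shifts the reaction energy by -2.4 kcal/mol in the median, by -4.2 kcal/mol to -0.6 kcal/mol in eight of ten; this step, one of those counted, lies inside that span.

For a further step in this class, the estimate of the reaction energy at ωB97M-V/def2-TZVP is the value at B3LYP-D3(BJ)/def2-SVP less 2.4 kcal/mol, usually to within 1.8 kcal/mol, that span's farthest reach from its median; what the margin covers is the shift's spread among the counted steps, not the error of either level.

Applied to this step, the rule turns -49.8 kcal/mol into -52.2 kcal/mol (less 2.4 kcal/mol); the value computed at ωB97M-V/def2-TZVP is -50.9 kcal/mol, 1.3 kcal/mol away, inside the margin.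

How often such an estimate holds was counted on some computed cases of the class; for further cases it may hold less often.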